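Let me read the drawing. The reaction is `CS(=O)(=O)[C:8]([CH:2]=[CH2:9])=[CH2:6].FC(F)C[CH:5]=[O:1]>>CS(=O)(=O)[C:8]1=[CH:2][CH2:9][O:1][C@H:5](CC(F)F)[CH2:6]1`. On the left, C8 carries the methylsulfonyl group. C8 has a double bond to the methylene end C6 and a single bond to C2, and C2 has a double bond to the methylene end C9. In the other molecule, C5 bears the difluoroethyl group and has a double bond to O1.

I compare the two sides. C6-C5 forms. C9-O1 forms. C8-C2 rises to a double bond. C6-C8 drops to a single bond, C2-C9 drops to a single bond and C5-O1 drops to a single bond. The drawn product has a six-membered ring, with the sulfonyl group still on C8. As drawn, from left to right, this step is a hetero-Diels-Alder reaction of a diene with a heterodienophile.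

At the saddle point the calculation finds the reacting atoms in a ring of six atoms, endo in shape. That saddle point and the minima on both sides were optimised at B3LYP-D3(BJ)/def2-SVP. Every other level here is a single point on those geometries.

I have three questions. How high is the barrier? What is the reaction energy? How far does each number differ from level to level?

Energies are given in electronic energy at B3LYP-D3(BJ)/def2-SVP in the gas phase and a barrier is counted from the separated molecules, unless something else is named. I begin with the geometry's own level. The step has a barrier of 14.2 kcal/mol at B3LYP-D3(BJ)/def2-SVP in the gas phase, in electronic energy, above the separated molecules. For the whole step I write down a reaction energy of -32.9 kcal/mol at B3LYP-D3(BJ)/def2-SVP in the gas phase, in electronic energy, between the separate, relaxed molecules of the two sides.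

Next, the single points, one functional after another. The computed step now has a barrier of 24.2 kcal/mol at B3LYP/6-31G(d)//B3LYP-D3(BJ)/def2-SVP in the gas phase, in electronic energy, above the separated molecules. Beside it I set a reaction energy of -27.8 kcal/mol at B3LYP/6-31G(d)//B3LYP-D3(BJ)/def2-SVP in the gas phase, in electronic energy, between the separate, relaxed molecules of the two sides. Set against B3LYP-D3(BJ)/def2-SVP, B3LYP/6-31G(d)//B3LYP-D3(BJ)/def2-SVP raises the barrier, counted from the separated molecules, by 10.0 kcal/mol; both barriers are in electronic energy in the gas phase.

Another basis set brings a barrier of 19.9 kcal/mol at B3LYP-D3(BJ)/def2-TZVP//B3LYP-D3(BJ)/def2-SVP in the gas phase, in electronic energy, above the separated molecules. With it goes a reaction energy of -26.8 kcal/mol at B3LYP-D3(BJ)/def2-TZVP//B3LYP-D3(BJ)/def2-SVP in the gas phase, in electronic energy, between the separate, relaxed molecules of the two sides. Set against B3LYP-D3(BJ)/def2-SVP, B3LYP-D3(BJ)/def2-TZVP//B3LYP-D3(BJ)/def2-SVP raises the barrier, counted from the separated molecules, by 5.7 kcal/mol; both barriers are in electronic energy in the gas phase.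

Now a new functional. I note a barrier of 17.0 kcal/mol at PBE0-D3(BJ)/def2-TZVP//B3LYP-D3(BJ)/def2-SVP in the gas phase, in electronic energy, above the separated molecules. The step as a whole has a reaction energy of -37.2 kcal/mol at PBE0-D3(BJ)/def2-TZVP//B3LYP-D3(BJ)/def2-SVP in the gas phase, in electronic energy, between the separate, relaxed molecules of the two sides. Set against B3LYP-D3(BJ)/def2-SVP, PBE0-D3(BJ)/def2-TZVP//B3LYP-D3(BJ)/def2-SVP raises the barrier, counted from the separated molecules, by 2.8 kcal/mol; both barriers are in electronic energy in the gas phase.

One level remains. There I reach a barrier of 21.5 kcal/mol at ωB97X-D/6-311+G(d,p)//B3LYP-D3(BJ)/def2-SVP in the gas phase, in electronic energy, above the separated molecules. I write beside it a reaction energy of -33.9 kcal/mol at ωB97X-D/6-311+G(d,p)//B3LYP-D3(BJ)/def2-SVP in the gas phase, in electronic energy, between the separate, relaxed molecules of the two sides. Set against B3LYP-D3(BJ)/def2-SVP, ωB97X-D/6-311+G(d,p)//B3LYP-D3(BJ)/def2-SVP raises the barrier, counted from the separated molecules, by 7.3 kcal/mol; both barriers are in electronic energy in the gas phase.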